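Start with what sits around the reacting atoms. The ring compound `C[C:4]1(C)NC(C)(N)[C:8]1=O` is a four-membered ring made of one nitrogen and three carbons. C8 is the carbonyl carbon of that ring. C4 is its neighbour, carries two methyl groups and is bonded on its other side to the ring nitrogen. The third ring carbon bears a methyl group and an amino group and takes no part in the bond changes. The partner is methane, `[CH4:9]`, with carbon C9 and hydrogen H9.

The labelled reaction is `CC1(N)N[C:4](C)(C)[C:8]1=O.[CH4:9]>>CC(N)(N[CH:4](C)C)[C:8](=O)[CH3:9]`. The ring bond C4-C8 breaks and the methane bond C9-H9 breaks. In exchange C9-C8 forms, which gives a methyl ketone, and C4-H9 forms, which turns C4 into the middle carbon of an isopropyl group on nitrogen. The product `CC(=O)C(C)(N)NC(C)C` is an open chain. At the transition state the reacting atoms form a ring of four atoms.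

What would one expect from the drawings alone? The forecaster reasoned that two strong single bonds are swapped for two others with no catalyst, acid or base to help, so the barrier should be very high. It reasoned that the only relief would come from the small ring, whose C4-C8 bond should be weaker than an ordinary bond between carbons. The two methyl groups on C4 were expected to support the developing tertiary carbon, and the carbonyl group on C8 was expected to let the stretched bond spread into an acyl-like fragment. The forecaster judged the methane bond to be among the strongest of its kind. From this it expected C4-C8 to change before C9-H9. The forecaster thought the opening of the ring would release some energy while the methane bond would have to be paid for, so the transition state should be central. The whole motion was expected to pass through a single saddle in one stage.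

Now along the path, from the reactant end. Two conventions are needed: barriers are counted from the complex of the two partners; unless something else is named they are given in electronic energy, in the gas phase, at B3LYP-D3(BJ)/def2-SVP, and bond orders are Wiberg bond orders in the IAO basis. The place to look on the way up is the ring bond next to the methane bond: at 26% of the stretch of the path in which the bonds change the electronic energy at B3LYP-D3(BJ)/def2-SVP in the gas phase is 47.6 kcal/mol above the complex of the two partners, with C4-H9 at 2.02 Å (bond order 0.01), C9-C8 at 2.27 Å (0.09), C9-H9 at 1.07 Å (0.82), C4-C8 at 1.86 Å (0.69).

Next comes the top. The climb comes out as a 77.3 kcal/mol barrier in electronic energy above the complex of the two partners at B3LYP-D3(BJ)/def2-SVP in the gas phase. Beside it stands an 82.1 kcal/mol barrier in electronic energy above the complex of the two partners at ωB97M-V/def2-TZVP//B3LYP-D3(BJ)/def2-SVP in the gas phase. As to the height, the blind forecast of 80.0 kcal/mol for the barrier in electronic energy above the complex of the two partners at B3LYP-D3(BJ)/def2-SVP in the gas phase lies 2.7 kcal/mol over the calculated value. Where on the path does this summit lie? The blind forecast that the transition state would be central holds: judged by how far the bond changes have come, the transition state is central.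

Then the sequence of the two breaking bonds. The forecast that C4-C8 would change before C9-H9 along the path has the numbers leaning in its favour: on the way up they put C4-C8 ahead, though not by enough on every measure for a firm call. On the course of the path as a whole, the forecast that the path would run in one stage holds: the path has a single stage.

What remains is the product end, where the methyl ketone and the new bond from C4 to hydrogen are the things to inspect: at 98% of the stretch of the path in which the bonds change the electronic energy at B3LYP-D3(BJ)/def2-SVP in the gas phase is 11.2 kcal/mol above the complex of the two partners, with C4-H9 at 1.10 Å (bond order 0.82), C9-C8 at 1.61 Å (0.94), C9-H9 at 2.12 Å (0.00), C4-C8 at 2.37 Å (0.04).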